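`C[C:1](=[S:5])[O:2][c:9]1ccccc1[N+](=O)[O-]>>C[C:1]([S:5][c:9]1ccccc1[N+](=O)[O-])=[O:2]`

`C[C:1](=[S:5])[O:2][c:9]1ccccc1Oc1ccccc1>>C[C:1]([S:5][c:9]1ccccc1Oc1ccccc1)=[O:2]`

Read from left to right, both reactions drawn here are of one class: each is a 1,3 shift of an aryl group from oxygen to sulfur in O-aryl thiono compounds.

One substituent is all that differs: the nitro member carries a nitro group on the ring where the phenoxy member carries a phenoxy group. Each reactant has a methyl group on C1, and C1 is double-bonded to S5 and single-bonded to O2. O2 links C1 to C9, a carbon of a benzene ring. Both reactions make and break the same bonds: C9-S5 forms and C9-O2 breaks. In the same step, C1-S5 drops to a single bond and O2-C1 rises to a double bond. Note for later: the changed group stands on the ring carbon directly next to C9. That puts it next to an atom that gains one bond and loses another, and on none of the reacting atoms itself. In the nitro member, that ring carbon bears the nitrogen of the nitro group, with a formal positive charge on nitrogen and a formal negative charge on one oxygen. In the phenoxy member, it bears an oxygen that leads on to a second benzene ring, which has no other substituent. Each product has C1 bonded to the methyl group, double-bonded to O2 and single-bonded to S5, and S5 links C1 to C9. The changed group stays on the ring carbon next to C9.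

Every barrier below is an electronic energy in the gas phase; each structure is the one optimised at B3LYP-D3(BJ)/def2-SVP, whatever the level of its energy; a gap is called only where it is larger than 1.0 kcal/mol; the two barriers have the same kind of zero: the reactant at its lowest located minimum.

The nitro member comes to a barrier of 36.5 kcal/mol at B3LYP-D3(BJ)/def2-SVP, the phenoxy member to one of 41.9 kcal/mol; between the two lies a gap of 5.4 kcal/mol, the nitro member being the lower.

The barriers at ωB97M-V/def2-TZVP are 37.4 kcal/mol for the nitro member and 44.1 kcal/mol for the phenoxy member; the nitro member's is the lower by 6.7 kcal/mol.

Set against B3LYP-D3(BJ)/def2-SVP, ωB97M-V/def2-TZVP moves the nitro member's barrier by +0.9 kcal/mol and the phenoxy member's by +2.2 kcal/mol; the gap between the two, counted as the phenoxy member's barrier less the nitro member's, changes from +5.4 kcal/mol to +6.7 kcal/mol, by 1.3 kcal/mol.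

Among 43 counted pairs that 48 reactions of the class form, a single barrier moves by a median of 1.8 kcal/mol, the gap of a pair by a median of 0.2 kcal/mol, signs left aside; eight of ten gaps stay within 0.5 kcal/mol; the order that is called at B3LYP-D3(BJ)/def2-SVP, in 13 pairs, stands at ωB97M-V/def2-TZVP in 13, is turned round in none and is too close to call in none; the count takes in this pair too.

As for a further pair of this class, the gap at ωB97M-V/def2-TZVP is estimated as the gap at B3LYP-D3(BJ)/def2-SVP, plus or minus 0.5 kcal/mol in eight cases of ten; against a gap's 0.2 kcal/mol, a barrier's own median move is 1.8 kcal/mol: twice as much or more; none of these numbers says how accurate either level is.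

Here the gap moves by 1.3 kcal/mol, which is beyond the allowance of 0.5 kcal/mol; and the order stands: the lower barrier is the nitro member's at B3LYP-D3(BJ)/def2-SVP and at ωB97M-V/def2-TZVP.

How often such an estimate holds was counted on some computed cases of the class; for further cases it may hold less often.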